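`[c:8]1([Cl:6])c(ccc2c1onc2-c1ccccc1F)OCC(OCC)=O.[O-:7][c:2]1ccc(F)cc1`

The bonds at stake are C8-O7 and C8-Cl6, in the reaction `[c:8]1([Cl:6])c(ccc2c1onc2-c1ccccc1F)OCC(OCC)=O.[O-:7][c:2]1ccc(F)cc1>>c1cc(c(F)cc1)-c1c2c([c:8]([O:7][c:2]3ccc(cc3)F)c(OCC(=O)OCC)cc2)on1.[Cl-:6]`. C8-O7 forms and C8-Cl6 breaks. As drawn, the step is an attack of an anion at a halogen-bearing aromatic carbon. In the substrate, C8 belongs to the six-membered ring and bears Cl6; its two ring neighbours are the fusion carbon that carries the oxygen of the five-membered ring and the carbon that carries the ether side chain with the ester group. In the 4-fluorophenoxide, O7 bears the formal negative charge and is bonded to C2, the ring carbon opposite the fluorine. In the products, O7 bridges C8 and C2, and the chlorine stands alone as chloride, which carries the formal charge. How high is the saddle point between these two sides? Does that height depend on the kind of energy, and on the zero of the count?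

For what comes next, the scale is gas-phase electronic energy, from the isolated molecules, except where stated. OrbMol v2 (a neural network potential) supplied the coordinates and energies. The first figure for the saddle point is a barrier of 7.1 kcal/mol, in electronic energy, above the separate molecules. The next kind of energy is free energy with low modes after Grimme: each vibration receives an entropy between that of a harmonic oscillator and that of a free rotor, closer to the rotor the softer the vibration, while zero-point energy and enthalpy stay harmonic. The same saddle point now shows a barrier of 21.1 kcal/mol, in free energy (1 atm, 298 K, low modes treated after Grimme), above the separate molecules. Free energy instead of electronic energy lifts the barrier measured from the isolated molecules by 14.0 kcal/mol. The path started from a single starting conformer.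

The zero can move too. How does the number change when the count moves to the minimum that holds both partners as one unit? The saddle point then shows a barrier of 27.6 kcal/mol, in electronic energy, above the complex of the two partners. Counting from the complex of both partners instead of the separated molecules puts 20.5 kcal/mol on the electronic barrier. The free-energy counterpart is a barrier of 26.9 kcal/mol, in free energy, above the two partners' complex. Where does the step lead? The step has a reaction energy of -21.0 kcal/mol, in electronic energy, from start to end of the path, the products staying together as one complex (a count from the complex of the reactants, not from the separated molecules). The potential aims to copy ωB97M-V in def2-TZVPD. To agree with DFT on steps of this kind, the energy of the saddle point was lowered by three tenths of a kcal/mol.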